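What happens to the atoms in `C1C[N+:4]([O-:8])=[CH:9]C1.CC/[CH:2]=[N:7]/C>>CC[C@@H:2]1[C@H:9]2CCC[N:4]2[O:8][N:7]1C`, and in what order do the bonds change?

Let us begin with the bonds that have to be made: C9-C2 and O8-N7. Both are new, and both join one partner to the other. Now read the two partners. In `C1C[N+:4]([O-:8])=[CH:9]C1` the ring has five atoms, N4 among them; N4 carries a formal positive charge, is bonded to O8, which carries a formal negative charge, and is double-bonded to C9. In `CC/[CH:2]=[N:7]/C` the double bond runs between C2 and N7; C2 bears an ethyl group and a hydrogen, and N7 bears a methyl group. No bond has to break outright, as drawn. C9-N4 drops to a single bond, and C2-N7 drops to a single bond. On the product side, `CC[C@@H:2]1[C@H:9]2CCC[N:4]2[O:8][N:7]1C`, the formal charges on N4 and O8 are gone, and C2, C9, N4, O8 and N7 stand in a new ring of five atoms.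

The step drawn here, read from left to right, is a 1,3-dipolar cycloaddition of a nitrone to an imine. This way round is one of two ways in which these two partners could add; calculation alone does not settle which way such partners take in an experiment.

Two matters stay open for this exo path: how the two new bonds share out their change, and where the transition state stands. Here the level is B3LYP-D3(BJ)/def2-SVP in the gas phase, energies are told in electronic energy and a barrier is measured from the complex of the two partners, save where something else is named. The bond orders are of Wiberg's kind, in the IAO basis.

Keep your eye on C9-C2 and O8-N7. 27% of the way along the stretch of the path in which the bonds change, the electronic energy at B3LYP-D3(BJ)/def2-SVP in the gas phase lies 20.7 kcal/mol above the complex of the two partners; C9-C2 measures 2.28 Å (bond order 0.17), O8-N7 measures 2.41 Å (0.10).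

Do C9-C2 and O8-N7 change together, or one after the other? Along the path C9-C2 changes before O8-N7. Take each new bond in turn. C9-C2 has made half of its change by 49% of the stretch of the path in which the bonds change, and O8-N7 has made half of its change by 66% of that stretch. The path runs in one stage.

Now for the other open matter. Where does the transition state lie? 55% of the stretch of the path in which the bonds change lies before the transition state. Judged by how far the bond changes have come at the transition state, 50% on average (under 40% early, over 60% late), the transition state is central; the per cent of the stretch says where it lies on the way, which is another measure. At the transition state, O8-N7 is less advanced than C9-C2.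

For the height of the saddle point, the calculation arrives at a barrier that comes to 30.0 kcal/mol above the complex of the two partners, in electronic energy at B3LYP-D3(BJ)/def2-SVP in the gas phase. Beside it stands a barrier that comes to 33.9 kcal/mol above the complex of the two partners, in electronic energy at ωB97M-V/def2-TZVP//B3LYP-D3(BJ)/def2-SVP in the gas phase.

Look at C9, C2, O8 and N7 at that saddle point. 55% of the way along the stretch of the path in which the bonds change, the electronic energy at B3LYP-D3(BJ)/def2-SVP in the gas phase lies 30.0 kcal/mol above the complex of the two partners; C9-C2 measures 1.86 Å (bond order 0.59), O8-N7 measures 2.17 Å (0.35). The path goes on beyond the point at 55% of that stretch: the energy there is still 14.6 kcal/mol above the minimum at the product end of the path. The calculation gives a reaction energy of 15.4 kcal/mol between the minima at the two ends of the path, in electronic energy at B3LYP-D3(BJ)/def2-SVP in the gas phase.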